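Both starting molecules can be read atom by atom. The nitrone `C1CC1[N+:6](=[CH2:2])[O-:5]` has a bare methylene at C2, a terminal oxygen O5 with the formal negative charge, and a cyclopropyl group on the positively charged N6. The alkyne `N#CC[C:9]#[CH:4]` has one hydrogen on C4, while C9 bears a cyanomethyl group, in which a saturated carbon stands between the triple bond and the cyano group. Either alkyne carbon can meet either end of the nitrone, and the two ways of pairing them make a fork.

The substituted carbon at oxygen path is drawn as `C1CC1[N+:6](=[CH2:2])[O-:5].N#CC[C:9]#[CH:4]>>N#CC[C:9]1=[CH:4][CH2:2][N:6](C2CC2)[O:5]1`. Here C2-C4 and O5-C9 form, and C2-N6 drops to a single bond. The five-membered ring of the product runs through N6, O5, C9, C4 and C2, and it keeps a double bond between C9 and C4.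

The substituted carbon at carbon path is drawn as `C1CC1[N+:6](=[CH2:2])[O-:5].N#CC[C:9]#[CH:4]>>N#CC[C:9]1=[CH:4][O:5][N:6](C2CC2)[CH2:2]1`. Here C2-C9 and O5-C4 form, C4-C9 drops from a triple to a double bond, and C2-N6 again drops to a single bond. This five-membered ring runs through N6, O5, C4, C9 and C2, and C9 now has the methylene carbon as its ring neighbour.

Which pairing should come first? The forecaster reasoned that the saturated carbon would insulate the cyano group from the triple bond. The forecaster judged that the cyanomethyl group would be too weak to invert the orbital pattern of a monosubstituted alkyne. The forecaster thought that the alkyne would react mainly through its filled orbital and the empty orbital of the nitrone. That empty orbital was expected to be concentrated on C2, and the filled orbital was expected to be concentrated on C4. The forecaster reasoned that matching these large coefficients would pair C2 with C4 and O5 with C9. The forecaster expected that the substituted carbon at oxygen path would have the lower barrier, and it also guessed the size of the gap.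

Here the level is ωB97M-V/def2-TZVP//B3LYP-D3(BJ)/def2-SVP in the gas phase, energies are told in electronic energy and a barrier is measured from the separated molecules, save where something else is named. On the ordering of the two barriers, the blind forecast that the substituted carbon at oxygen path would have the lower barrier holds: the barrier in electronic energy above the separated molecules at ωB97M-V/def2-TZVP//B3LYP-D3(BJ)/def2-SVP in the gas phase on the substituted carbon at oxygen path, 10.3 kcal/mol, is lower than that on the substituted carbon at carbon path, 12.3 kcal/mol. The blind forecast of 1.5 kcal/mol for the gap by which the substituted carbon at oxygen path would lie below the other, both barriers taken in electronic energy above the separated molecules at ωB97M-V/def2-TZVP//B3LYP-D3(BJ)/def2-SVP in the gas phase, came out 0.5 kcal/mol too small, which counts as a hit.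

Each path passes through a transition state in which the reacting atoms form a ring of five atoms. How far have the forming bonds come at that point? Bond orders are Wiberg bond orders in the IAO basis, at B3LYP-D3(BJ)/def2-SVP. On the first path, C2-C4 stands at 37% of its change in bond order at the transition state of the substituted carbon at oxygen path, and O5-C9 stands at 28% of its change in bond order. On the second path, C2-C9 stands at 36% of its change in bond order at the transition state of the substituted carbon at carbon path, and O5-C4 stands at 30% of its change in bond order. The two paths are about the same in the mean share of their change in bond order that the two forming bonds have made and the synchronicity, all at the transition state, and the transition state is early in both paths.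

With both saddle points described, the substituted carbon at oxygen path is favoured over the substituted carbon at carbon path, of the paths computed, and the barrier in electronic energy above the separated molecules at ωB97M-V/def2-TZVP//B3LYP-D3(BJ)/def2-SVP in the gas phase of the substituted carbon at carbon path lies 2.0 kcal/mol above that of the substituted carbon at oxygen path. Each path runs on to its ring product, and the reaction energy in electronic energy between the separate, relaxed molecules of the two sides at ωB97M-V/def2-TZVP//B3LYP-D3(BJ)/def2-SVP in the gas phase on the substituted carbon at oxygen path, -55.4 kcal/mol, is lower than that on the substituted carbon at carbon path, -53.2 kcal/mol. For the level of the geometries themselves, the barrier in electronic energy above the separated molecules at B3LYP-D3(BJ)/def2-SVP in the gas phase on the substituted carbon at carbon path, 7.5 kcal/mol, is higher than that on the substituted carbon at oxygen path, 5.4 kcal/mol.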